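In `O=CCC[C:7](CCC=O)=[O+:6][O-:8].[NH3:2]>>O=CCC[C:7](CCC=O)([O:6][OH:8])[NH2:2]` two bonds have to be made, C7-N2 and O8-H2, and one has to be broken, N2-H2. As drawn, from left to right, this step is an addition of an N-H bond across a carbonyl oxide.

Left side, two molecules. One is the carbonyl oxide: C7 is double-bonded to O6, O6 carries the formal plus charge and the terminal O8 carries the formal minus. C7 bears no hydrogen. Its other two neighbours are the ends of two identical chains, each made of two methylene groups capped by an aldehyde group. The other molecule is ammonia, with N2 as its nitrogen and H2 as one of its three hydrogens.

Right side, one neutral molecule, `[NH2:2][C:7](CCC=O)(CCC=O)[O:6][OH:8]`. H2 passes from N2 to O8, and the oxygen end is now a hydroperoxide, with O6 linking C7 and O8. N2 is now an amino group with two hydrogens, bound to C7. C7-O6 drops to a single bond. Both formal charges are gone. C7 now has four single bonds, to N2, to O6 and to the two chains.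

One set of geometries, optimised at B3LYP-D3(BJ)/def2-SVP, serves both levels; all energies are electronic energies in the gas phase; each reaction energy is taken between the separate, relaxed molecules of the two sides. For this step the calculation gives a reaction energy of -40.9 kcal/mol at B3LYP/def2-SVP and of -44.2 kcal/mol at B3LYP-D3(BJ)/def2-SVP: the reaction energy shifts by -3.3 kcal/mol. In this class, with 41 steps counted, shifts run from -8.6 kcal/mol to -5.0 kcal/mol in eight cases of ten, with a median of -6.8 kcal/mol; this step, not one of those counted, lies over that span. With a further step of this class in hand, the class's rule gives that step's reaction energy at B3LYP-D3(BJ)/def2-SVP as the one at B3LYP/def2-SVP less 6.8 kcal/mol, allowing 1.8 kcal/mol, as far as that span reaches from the median; the margin is on the shift between the two levels alone, not on how accurate either level is. On this step: -40.9 kcal/mol less 6.8 kcal/mol gives -47.7 kcal/mol, where B3LYP-D3(BJ)/def2-SVP gives -44.2 kcal/mol, 3.5 kcal/mol away, outside the margin; taken over unchanged, the value at B3LYP/def2-SVP would lie 3.3 kcal/mol from the one at B3LYP-D3(BJ)/def2-SVP: closer than the rule's estimate.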